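`C[C:5](=[O:4])/[CH:9]=[C:6](/C1OCCO1)[CH3:7]>>C/[C:5]([OH:4])=[CH:9]/[C:6](C1OCCO1)=[CH2:7]`

`CO/[C:6]([CH3:7])=[CH:9]/[C:5](C)=[O:4]>>CO[C:6](=[CH2:7])/[CH:9]=[C:5](/C)[OH:4]`

The pair shown is made of two reactions of a single class: from left to right as drawn, a [1,5] sigmatropic shift of hydrogen from a methyl group, cis to the carbonyl group, to the oxygen of an enone or enal, giving a dienol each time.

Both the 1,3-dioxolan-2-yl member and the methoxy member have an enone with the same reacting atoms on the left-hand side: the carbonyl carbon C5 bears O4 and a methyl group, C9 links C5 to C6, and C6 bears the methyl carbon C7, which carries H7. The right-hand side of each reaction holds a dienol, with a hydroxyl group on C5 and a methylene end on C6. The bonds change alike in both members. H7-O4 forms and H7-C7 breaks. C7-C6 rises to a double bond, as does C9-C5. C6-C9 drops to a single bond, as does C5-O4. The one group that differs between the members stands on C6. The 1,3-dioxolan-2-yl group is a five-membered ring with two oxygen atoms. In the 1,3-dioxolan-2-yl member, the ring carbon between those oxygen atoms is bonded to C6; in the methoxy member, the oxygen of the methoxy group is. On both sides of each reaction, the group is on C6, an atom whose bonds change, and next to C7 and C9; C5 and O4 lie further off.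

The four numbers rest on the structures optimised in the gas phase; both reaction energies are defined alike: the difference between the reactant and the product, each at its lowest located minimum, with the left-hand side subtracted; neither the kind of energy nor the level changes: each number is an electronic reaction energy at B3LYP-D3(BJ)/def2-SVP; two reaction energies within 1.0 kcal/mol of each other are too close to call; otherwise the more negative one is named as the lower. The 1,3-dioxolan-2-yl member has a reaction energy of 6.8 kcal/mol in the gas phase, the methoxy member one of 9.4 kcal/mol: the 1,3-dioxolan-2-yl member is lower in reaction energy by 2.6 kcal/mol. In a conductor-like polarizable continuum model of toluene the 1,3-dioxolan-2-yl member shows a reaction energy of 6.9 kcal/mol, the methoxy member one of 10.2 kcal/mol, so that the 1,3-dioxolan-2-yl member lies 3.3 kcal/mol lower. The difference, the methoxy member's reaction energy less the 1,3-dioxolan-2-yl member's, is itself a reaction energy: that of a formal exchange, the methoxy member's reaction run forwards and the 1,3-dioxolan-2-yl member's run backwards. The step from the gas phase to the conductor-like model of toluene changes the reaction energy of the 1,3-dioxolan-2-yl member by +0.1 kcal/mol and that of the methoxy member by +0.8 kcal/mol; the difference between the two changes by 0.7 kcal/mol, from +2.6 kcal/mol to +3.3 kcal/mol. Within the class (75 counted pairs from 67 reactions), the median sizes are 0.3 kcal/mol for the shift of a reaction energy and 0.1 kcal/mol for the change of a difference; in eight pairs out of ten the change stays at 0.3 kcal/mol or less; for the 44 pairs that can be ranked in the gas phase, the ranking in the conductor-like model of toluene is the same in 42, reversed in none and too close to call in 2; this pair is part of that count. Looking ahead to the next pair of this class, carry the difference in the gas phase over unchanged; eight times out of ten the difference in the conductor-like model of toluene lies within 0.3 kcal/mol of that; in 42 of the 44 ranked pairs the lower member stays the same; for a single reaction energy the median shift is 0.3 kcal/mol, two times the difference's 0.1 kcal/mol or more; the accuracy of the continuum model is not what these counts test. This pair: a change of 0.7 kcal/mol in the difference, outside the 0.3 kcal/mol that covers eight pairs in ten; the ranking is the same both times: the 1,3-dioxolan-2-yl member lies lower in the gas phase and in the conductor-like model of toluene.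

How often such an estimate holds was counted on some computed cases of the class; for further cases it may hold less often.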